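I start with the drawing: `CO/[C:2](=[N:5]\C)[N-:6][N+:4]#[C:3]c1ccc(C(F)(F)F)cc1>>CO[c:2]1[n:5](C)[c:3](-c2ccc(C(F)(F)F)cc2)[n:4][n:6]1`. C2 carries a methoxy group, a double bond to N5 and a single bond to N6. N5 carries a methyl group. N6 has the formal minus charge and N4 has the formal plus charge. N4 stands in a triple bond to C3. C3 carries a phenyl ring with a trifluoromethyl group at its para position. C3 and N5 are not yet bonded. So the aryl-bearing carbon and the methyl-bearing nitrogen are the two ends that must meet. One bond forms: C3-N5. N6-C2 gains double-bond character, C2-N5 drops to a single bond, and C3-N4 drops from a triple to a double bond. The product holds a five-membered ring. I commit to that reading and move on.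

The step drawn here, read from left to right, is a ring closure of an N-imidoyl nitrile imine to a 4H-1,2,4-triazole.

Now the energy. The saddle point and the minima on both sides were optimised at B3LYP-D3(BJ)/def2-SVP, in the gas phase. Every other level here is a single point on those geometries. Three questions are open. How high is the saddle point above the reactant? How far does that number shift when I change the level and keep the geometries? How much energy separates the reactant from the product? What follows is electronic energy at B3LYP-D3(BJ)/def2-SVP in the gas phase, with each barrier counted from the reactant at its lowest located minimum, wherever nothing else is named.

I take the shifts now, the dispersion term first. At B3LYP-D3(BJ)/def2-SVP, in electronic energy, the D3(BJ) dispersion term lowers the barrier, counted from the reactant at its lowest located minimum, by 1.6 kcal/mol. One more shift remains. With B3LYP-D3(BJ)/def2-SVP as the reference, PBE0-D3(BJ)/def2-TZVP//B3LYP-D3(BJ)/def2-SVP moves the barrier, counted from the reactant at its lowest located minimum, by no more than 0.3 kcal/mol, in electronic energy in the gas phase: the two values count as about the same.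

Next I write down the barriers themselves, starting from the geometry's own level and keeping the same order. With the saddle point and the minima on both sides kept as optimised at B3LYP-D3(BJ)/def2-SVP, the barrier in electronic energy above the reactant at its lowest located minimum in the gas phase comes to 5.4 kcal/mol at B3LYP-D3(BJ)/def2-SVP, 7.0 kcal/mol at B3LYP/def2-SVP and 5.7 kcal/mol at PBE0-D3(BJ)/def2-TZVP.

That leaves the far end of the path, and I keep the same order of levels here too. The step carries a reaction energy of -51.4 kcal/mol between the reactant and the product, each at its lowest located minimum, in electronic energy at B3LYP-D3(BJ)/def2-SVP in the gas phase. Next comes a reaction energy of -48.7 kcal/mol between the reactant and the product, each at its lowest located minimum, in electronic energy at B3LYP/def2-SVP//B3LYP-D3(BJ)/def2-SVP in the gas phase. Last stands a reaction energy of -55.9 kcal/mol between the reactant and the product, each at its lowest located minimum, in electronic energy at PBE0-D3(BJ)/def2-TZVP//B3LYP-D3(BJ)/def2-SVP in the gas phase.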